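The account begins at the reactant end of the path, before any bond has started to change. The reaction as drawn is `C1CC1[C:7](C1CC1)=[S+:9][O-:5].FC(F)(F)[C:4]#[C:1]C(F)(F)F>>FC(F)(F)[C:4]1=[C:1](C(F)(F)F)[O:5][S:9][C:7]1(C1CC1)C1CC1`. As drawn, from left to right, this step is a 1,3-dipolar cycloaddition of a sulfine (a thiocarbonyl oxide) to an alkyne.

The sulfine is built around a chain of three atoms: C7, S9 and O5. C7 is joined to S9 by a double bond and S9 to O5 by a single bond; S9 carries the formal positive charge and O5 the formal negative charge. O5 is terminal, bonded to S9 alone, and S9 bears no substituent beyond these two neighbours. C7 carries two cyclopropyl groups, each attached through one ring carbon, and it has no hydrogen atom. Each cyclopropyl group is a ring of three carbon atoms. The alkyne has C4 and C1 joined by a triple bond. Each of these two carbons bears one trifluoromethyl group, and the molecule has no other substituent, so the two alkyne carbons differ only in their labels. Each trifluoromethyl carbon carries three fluorine atoms.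

Comparing the two sides of the arrow gives the bond changes. Two bonds form: C7-C4 joins the carbon end of the sulfine to one alkyne carbon, and O5-C1 joins the oxygen end to the other. C7-S9 drops to a single bond. C4-C1 drops to a double bond. O5-S9 is drawn as a single bond on both sides of the arrow. The drawn product carries no formal charge on any atom. It contains a ring of five atoms, in the sequence C4, C1, O5, S9, C7 and back to C4, with one carbon-carbon double bond in it. In this ring C7 has four single bonds: to S9, to C4 and to the two cyclopropyl groups, which are unchanged as drawn. S9 has two single bonds, to C7 and to O5, and O5 links S9 to C1. C1 and C4 each keep their trifluoromethyl group.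

Between the two ends lies a saddle point at which the reacting atoms C7, S9, O5, C1 and C4 form a ring of five atoms.

How far a bond has come means the share that it has made of its change in Wiberg bond order between the path's two ends; energies are electronic, at B3LYP-D3(BJ)/def2-SVP, in the gas phase, counted from the complex of the two partners. The step has a barrier of 15.0 kcal/mol and a reaction energy of -53.5 kcal/mol. At the saddle point C7-C4 measures 2.67 Å (bond order 0.16) and O5-C1 measures 1.83 Å (bond order 0.45). At the saddle point the two forming bonds have come 28% of their way on the mean; its class, 405 steps computed alike, has a median of 30%, with eight of ten from 28% to 31%: this step lies at the lower edge of that span, within a point of its end. Cut in two at their median reaction energy, -57.5 kcal/mol, these steps stand so: the more downhill half has its saddle points at a median of 29%, the other half at 30%: within a point of each other: in this class the two halves do not part; this step is of the less downhill half. Three classes, computed alike and ordered by their median reaction energies, each with that median and, behind it, the median of how far the bonds have come at its saddle points: this step's class, 405 steps: -57.5 kcal/mol, 30%; a 1,3-dipolar cycloaddition of a diazo compound to an alkene, 657 steps: -23.3 kcal/mol, 34%; a 1,5-electrocyclisation of a vinyldiazo compound to a 3H-pyrazole, 58 steps: -2.4 kcal/mol, 41%. Within 2 points of the median of this step's class: there lie eight of ten or more of its steps, and so much a next step of the class has to allow for. A basis as small as def2-SVP describes oxidised sulfur poorly. With the geometries unchanged, a better level, ωB97M-V/def2-TZVP, gives this step a barrier of 19.9 kcal/mol and a reaction energy of -47.9 kcal/mol. At ωB97M-V/def2-TZVP the median reaction energy for this step's class would be about -50 kcal/mol in place of -57.5 kcal/mol. At ωB97M-V/def2-TZVP the median reaction energy for the 1,3-dipolar cycloaddition of a diazo compound to an alkene would be about -31 kcal/mol in place of -23.3 kcal/mol. At ωB97M-V/def2-TZVP the median reaction energy for the 1,5-electrocyclisation of a vinyldiazo compound to a 3H-pyrazole would be about -9 kcal/mol in place of -2.4 kcal/mol.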